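`NC(c1sc2nccc(c2c1N)[O:6][C@@H:5]1[CH2:2][C@H:4]([CH3:7])[CH2:1][CH2:8][CH2:3]1)=O`

Look first at what sits on the ring: a methyl group, C7, hangs from C4, and an ether oxygen, O6, on C5 ties the ring to a fused thiophene and pyridine system carrying an amide and an amine. Here is the whole molecule: `NC(c1sc2nccc(c2c1N)[O:6][C@@H:5]1[CH2:2][C@H:4]([CH3:7])[CH2:1][CH2:8][CH2:3]1)=O`. What moves? The step is a cyclohexane ring moving out of its chair. Trace that ring as C4-C1-C8-C3-C5-C2, and you find C2 standing between the carbons that carry the groups, bonded to both. The structures and energies are those of OrbMol v2 (a neural network potential). The drawing leaves open how those groups stand and where the ring travels. Which way do C7 and O6 point at the start? C7 on C4 is equatorial and O6 on C5 is equatorial in the starting chair. The potential imitates ωB97M-V with def2-TZVPD. Where does the ring go from there? From the chair the ring moves to a twist-boat. How far does it fold along the way? The total pucker of the ring moves from 0.57 Å through 0.58 Å at the saddle point to 0.78 Å. What does that trip cost? Values are gas-phase electronic energy, counted from the first minimum. The ring climbs a barrier of 10.7 kcal/mol. A single starting conformer stands behind the barrier. From the twist-boat, the ring meets a barrier of 5.4 kcal/mol for the way back. And where does the end of the step sit? Counted from the start, the final form is 5.3 kcal/mol higher. Does the ring travel on from there? The step ends before the opposite chair, which was left out.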